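Start with the drawing: `CCOC(=O)[CH2:2][c:4]1[n:3][o:1][c:5](=O)[o:7]1`. C4 carries the methylene carbon C2, and C2 carries the ethyl ester group. C4 also belongs to a five-membered ring: C4 is joined to N3 and O7, N3 to O1, O1 to C5, and C5 back to O7. C5 bears a carbonyl oxygen outside the ring.

The product side has `CCOC(=O)[CH2:2][N:3]=[C:4]=[O:7]` and `O=[C:5]=[O:1]`. So C2 leaves C4 and ends up on N3: C2-N3 forms and C2-C4 breaks in the same step. N3-O1 and C5-O7 break as well, which takes the ring apart. C4-O7 rises to a double bond, and so does O1-C5. That is one bond formed and three broken.

Open questions for these notes: how high is the saddle point of this step, what is the reaction energy, and how far do those two numbers differ from level to level?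

The saddle point and the minima on both sides were optimised at B3LYP-D3(BJ)/def2-SVP in the gas phase. Every other level here is a single point on those structures.

One convention to keep in mind: the level is B3LYP-D3(BJ)/def2-SVP in the gas phase and the energies are given in electronic energy, unless something else is named; a barrier is counted from the reactant at its lowest located minimum. For this step the calculation gives a barrier in electronic energy above the reactant at its lowest located minimum at B3LYP-D3(BJ)/def2-SVP in the gas phase that comes to 39.5 kcal/mol. Across the whole step I note a reaction energy in electronic energy between the separate, relaxed molecules of the two sides at B3LYP-D3(BJ)/def2-SVP in the gas phase that comes to -40.8 kcal/mol.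

What happens when only the basis set is exchanged? The single point there yields a barrier in electronic energy above the reactant at its lowest located minimum at B3LYP-D3(BJ)/6-31G(d)//B3LYP-D3(BJ)/def2-SVP in the gas phase that comes to 39.1 kcal/mol. For the two sides I write down a reaction energy in electronic energy between the separate, relaxed molecules of the two sides at B3LYP-D3(BJ)/6-31G(d)//B3LYP-D3(BJ)/def2-SVP in the gas phase that comes to -36.6 kcal/mol. In electronic energy in the gas phase, the change from B3LYP-D3(BJ)/def2-SVP to B3LYP-D3(BJ)/6-31G(d)//B3LYP-D3(BJ)/def2-SVP moves the barrier, counted from the reactant at its lowest located minimum, by 0.4 kcal/mol, which counts as about the same.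

And with another functional on that basis set? Here the step has a barrier in electronic energy above the reactant at its lowest located minimum at M06-2X/6-31G(d)//B3LYP-D3(BJ)/def2-SVP in the gas phase that comes to 49.8 kcal/mol. Its entry for the two sides is a reaction energy in electronic energy between the separate, relaxed molecules of the two sides at M06-2X/6-31G(d)//B3LYP-D3(BJ)/def2-SVP in the gas phase that comes to -33.0 kcal/mol. In electronic energy in the gas phase, the change from B3LYP-D3(BJ)/def2-SVP to M06-2X/6-31G(d)//B3LYP-D3(BJ)/def2-SVP raises the barrier, counted from the reactant at its lowest located minimum, by 10.3 kcal/mol.

Last one on my list keeps that functional and exchanges the basis set again. The saddle point now stands at a barrier in electronic energy above the reactant at its lowest located minimum at M06-2X/def2-TZVP//B3LYP-D3(BJ)/def2-SVP in the gas phase that comes to 46.9 kcal/mol. The two sides are separated by a reaction energy in electronic energy between the separate, relaxed molecules of the two sides at M06-2X/def2-TZVP//B3LYP-D3(BJ)/def2-SVP in the gas phase that comes to -39.9 kcal/mol. In electronic energy in the gas phase, the change from B3LYP-D3(BJ)/def2-SVP to M06-2X/def2-TZVP//B3LYP-D3(BJ)/def2-SVP raises the barrier, counted from the reactant at its lowest located minimum, by 7.4 kcal/mol.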